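Reading the reactant: `COCC[CH2:1][c:8]1[n:5][o:2][c:7](=O)[o:4]1`. It holds a five-membered ring of C8, N5, O2, C7 and O4. C8 carries the methoxypropyl chain through its methylene carbon C1, and its ring neighbours are N5 and O4. N5 is bonded to O2, O2 and O4 both sit on C7, and C7 carries the exocyclic carbonyl oxygen.

The whole step as drawn: `COCC[CH2:1][c:8]1[n:5][o:2][c:7](=O)[o:4]1>>COCC[CH2:1][N:5]=[C:8]=[O:4].O=[C:7]=[O:2]`. Going through the two sides atom by atom, C1-N5 forms, C1-C8 breaks, N5-O2 breaks and C7-O4 breaks, so the chain ends up on nitrogen and the ring comes apart into two molecules. C8-O4 rises to a double bond in the isocyanate, and O2-C7 rises to a double bond in carbon dioxide. The step drawn here, read from left to right, is a loss of carbon dioxide from a dioxazolone to an isocyanate (the Lossen type).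

Where the structures come from: the saddle point and the minima on both sides were optimised at B3LYP-D3(BJ)/def2-SVP, and each other level is a single point on those geometries. How high is the saddle point above the reactant? How far does that number differ from one level to the next? And where do the two sides lie relative to each other at each level?

Unless the sentence names something else, read every energy as electronic energy at B3LYP-D3(BJ)/def2-SVP in the gas phase and every barrier as measured from the reactant at its lowest located minimum. For this step, with the saddle point and the minima on both sides kept as optimised at B3LYP-D3(BJ)/def2-SVP, the barrier in electronic energy above the reactant at its lowest located minimum in the gas phase comes to 38.7 kcal/mol at B3LYP-D3(BJ)/def2-SVP, 38.1 kcal/mol at B3LYP-D3(BJ)/6-31G(d), 48.9 kcal/mol at M06-2X/6-31G(d), 45.4 kcal/mol at M06-2X/def2-TZVP, 46.0 kcal/mol at PBE0-D3(BJ)/def2-SVP and 45.7 kcal/mol at ωB97X-D/def2-SVP.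

Now the reaction energies. Going from `COCCCc1noc(=O)o1` to `COCCCN=C=O` and `O=C=O`, the geometry's own level yields a -39.1 kcal/mol reaction energy between the separate, relaxed molecules of the two sides, in electronic energy at B3LYP-D3(BJ)/def2-SVP in the gas phase. The first two single points bring a -35.1 kcal/mol reaction energy between the separate, relaxed molecules of the two sides, in electronic energy at B3LYP-D3(BJ)/6-31G(d)//B3LYP-D3(BJ)/def2-SVP in the gas phase and a -30.9 kcal/mol reaction energy between the separate, relaxed molecules of the two sides, in electronic energy at M06-2X/6-31G(d)//B3LYP-D3(BJ)/def2-SVP in the gas phase. The third brings a -38.5 kcal/mol reaction energy between the separate, relaxed molecules of the two sides, in electronic energy at M06-2X/def2-TZVP//B3LYP-D3(BJ)/def2-SVP in the gas phase. The last two bring a -33.5 kcal/mol reaction energy between the separate, relaxed molecules of the two sides, in electronic energy at PBE0-D3(BJ)/def2-SVP//B3LYP-D3(BJ)/def2-SVP in the gas phase and a -37.5 kcal/mol reaction energy between the separate, relaxed molecules of the two sides, in electronic energy at ωB97X-D/def2-SVP//B3LYP-D3(BJ)/def2-SVP in the gas phase.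

Back to the barrier, taking each single point against the geometry's own level, in the same order. For the first single point, with B3LYP-D3(BJ)/def2-SVP as the reference, B3LYP-D3(BJ)/6-31G(d)//B3LYP-D3(BJ)/def2-SVP moves the barrier, counted from the reactant at its lowest located minimum, by no more than 0.6 kcal/mol, in electronic energy in the gas phase: the two values count as about the same. For the second, with B3LYP-D3(BJ)/def2-SVP as the reference, M06-2X/6-31G(d)//B3LYP-D3(BJ)/def2-SVP gives a barrier, counted from the reactant at its lowest located minimum, that is 10.2 kcal/mol higher, in electronic energy in the gas phase. For the third, with B3LYP-D3(BJ)/def2-SVP as the reference, M06-2X/def2-TZVP//B3LYP-D3(BJ)/def2-SVP gives a barrier, counted from the reactant at its lowest located minimum, that is 6.7 kcal/mol higher, in electronic energy in the gas phase. For the fourth, with B3LYP-D3(BJ)/def2-SVP as the reference, PBE0-D3(BJ)/def2-SVP//B3LYP-D3(BJ)/def2-SVP gives a barrier, counted from the reactant at its lowest located minimum, that is 7.3 kcal/mol higher, in electronic energy in the gas phase. And for the fifth, with B3LYP-D3(BJ)/def2-SVP as the reference, ωB97X-D/def2-SVP//B3LYP-D3(BJ)/def2-SVP gives a barrier, counted from the reactant at its lowest located minimum, that is 7.0 kcal/mol higher, in electronic energy in the gas phase.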